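Start with what sits on the reacting atoms. In `Fc1c(F)c(F)c(/[CH:1]=[S+:4]/[O-:7])c(F)c1F`, C1 carries one hydrogen and a pentafluorophenyl ring and is double-bonded to S4. S4 carries the formal positive charge and is joined to O7, which carries the formal negative charge. In `C[C:6]#[C:8]Br`, a triple bond joins C6, which bears the methyl group, to C8, which bears the bromine.

C1 and O7 are the two ends that must reach the alkyne, and there are two ways to pair them with its carbons. One way is the bromo-bearing carbon at carbon path, `Fc1c(F)c(F)c(/[CH:1]=[S+:4]/[O-:7])c(F)c1F.C[C:6]#[C:8]Br>>C[C:6]1=[C:8](Br)[C@H:1](c2c(F)c(F)c(F)c(F)c2F)[S:4][O:7]1`, where C1-C8 and O7-C6 form. The other is the bromo-bearing carbon at oxygen path, `Fc1c(F)c(F)c(/[CH:1]=[S+:4]/[O-:7])c(F)c1F.C[C:6]#[C:8]Br>>C[C:6]1=[C:8](Br)[O:7][S:4][C@H:1]1c1c(F)c(F)c(F)c(F)c1F`, where C1-C6 and O7-C8 form. In both, C1-S4 drops to a single bond, C6-C8 drops from a triple to a double bond, and a ring of five atoms results, made of C1, S4, O7 and the two alkyne carbons. The drawn products differ in one thing: which alkyne carbon sits on C1, the carbon with the pentafluorophenyl ring, and which sits on O7.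

The forecaster reasoned that the pentafluorophenyl ring would drain electron density from C1. It expected the new carbon-carbon bond to run ahead of the carbon-oxygen bond, with partial negative charge left on the other alkyne carbon. The forecaster thought that bromine should stabilize such charge and that a methyl group should destabilize it. Joining C1 to C6 would leave C8 to close onto O7, and that would put the bromine where the forecaster thought it should help. The other pairing would put the methyl-bearing carbon in the anionic position, and it would also set the bromine beside the ring-bearing carbon, at a penalty the forecaster expected to matter. The forecaster expected that the bromo-bearing carbon at oxygen path would have the lower barrier, and it guessed a figure for the gap.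

For the energies from here on, energies are given in electronic energy at ωB97M-V/def2-TZVP//B3LYP-D3(BJ)/def2-SVP in the gas phase, unless something else is named, and a barrier is counted from the separated molecules. The blind forecast that the bromo-bearing carbon at oxygen path would have the lower barrier does not hold: the barrier in electronic energy above the separated molecules at ωB97M-V/def2-TZVP//B3LYP-D3(BJ)/def2-SVP in the gas phase on the bromo-bearing carbon at oxygen path, 22.7 kcal/mol, is higher than that on the bromo-bearing carbon at carbon path, 18.9 kcal/mol. On the size of the margin, the blind forecast of 2.0 kcal/mol for the gap by which the bromo-bearing carbon at oxygen path would lie below the other, both barriers taken in electronic energy above the separated molecules at ωB97M-V/def2-TZVP//B3LYP-D3(BJ)/def2-SVP in the gas phase, came out 5.8 kcal/mol too large.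

Now to the structures behind those barriers. The reacting atoms form a ring of five atoms at both transition states. In what comes next, by bond order is meant the Wiberg bond order in the IAO basis, at B3LYP-D3(BJ)/def2-SVP. One optimised structure has lengths of 2.27 Å for C1-C8 and 2.15 Å for O7-C6 at the transition state of the bromo-bearing carbon at carbon path, and C1-C8 and O7-C6 are about equally far along at the transition state of the bromo-bearing carbon at carbon path. Its rival shows lengths of 2.31 Å for C1-C6 and 2.09 Å for O7-C8 at the transition state of the bromo-bearing carbon at oxygen path, and C1-C6 and O7-C8 are about equally far along at the transition state of the bromo-bearing carbon at oxygen path. The forecaster's guess that the carbon-carbon bond would run ahead of the carbon-oxygen bond is not borne out at either transition state.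

Across the fork, the bromo-bearing carbon at carbon path is favoured over the bromo-bearing carbon at oxygen path, of the paths computed. In numbers, the barrier in electronic energy above the separated molecules at ωB97M-V/def2-TZVP//B3LYP-D3(BJ)/def2-SVP in the gas phase of the bromo-bearing carbon at carbon path lies 3.8 kcal/mol below that of the bromo-bearing carbon at oxygen path.

What sets the two saddle points apart? On position along the path, the transition state is early in both paths. Set side by side, the two paths are about the same in the mean share of their change in bond order that the two forming bonds have made and the synchronicity, all at the transition state.

Next come the two products, and the reaction energy in electronic energy between the separate, relaxed molecules of the two sides at ωB97M-V/def2-TZVP//B3LYP-D3(BJ)/def2-SVP in the gas phase on the bromo-bearing carbon at carbon path, -58.5 kcal/mol, is lower than that on the bromo-bearing carbon at oxygen path, -54.9 kcal/mol. Finally, from the calculation that supplied the geometries, the barrier in electronic energy above the separated molecules at B3LYP-D3(BJ)/def2-SVP in the gas phase on the bromo-bearing carbon at oxygen path, 12.6 kcal/mol, is higher than that on the bromo-bearing carbon at carbon path, 9.0 kcal/mol.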